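`CC(C)[C:6]([SiH2:2]C)=[O:8]`

C6 is the carbonyl carbon: it carries the isopropyl group, a double bond to O8, and Si2. Si2 bears a methyl group and two hydrogens. The reaction as drawn: `CC(C)[C:6]([SiH2:2]C)=[O:8]>>CC(C)[C:6][O:8][SiH2:2]C`. Si2-O8 forms, Si2-C6 breaks, and C6-O8 drops to a single bond. In the product O8 stands between C6 and Si2, and C6 has two neighbours, O8 and the isopropyl carbon.

As drawn, from left to right, this step is a 1,2-shift of silicon from carbon to oxygen in an acylsilane.

Reading on from the structures, one would expect silicon to bridge C6 and O8 on its way across. The forecaster reasoned that the strong silicon-oxygen bond would offset part of the loss of the silicon-carbon bond and the carbonyl pi bond. The forecaster judged that the carbene center would outweigh that gain; the step should be clearly uphill. The barrier should lie above the product since the bridged structure would have to weaken the carbonyl pi bond and the silicon-carbon bond while the silicon-oxygen bond would be only partly formed.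

Convention for what comes next: unless something else is named, barriers are counted from the reactant at its lowest located minimum and given in electronic energy, in the gas phase, at ωB97M-V/def2-TZVP//B3LYP-D3(BJ)/def2-SVP. The bare climb comes to a barrier of 30.8 kcal/mol at ωB97M-V/def2-TZVP//B3LYP-D3(BJ)/def2-SVP in the gas phase, in electronic energy, above the reactant at its lowest located minimum. The blind forecast of 36.0 kcal/mol for the barrier in electronic energy above the reactant at its lowest located minimum at ωB97M-V/def2-TZVP//B3LYP-D3(BJ)/def2-SVP in the gas phase proved 5.2 kcal/mol too high.

Now up the ladder of energy kinds. Zero-point energy comes first, with a barrier of 29.8 kcal/mol at ωB97M-V/def2-TZVP//B3LYP-D3(BJ)/def2-SVP in the gas phase, in electronic energy with zero-point energy, above the reactant at its lowest located minimum.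

The next rung is a barrier of 29.5 kcal/mol at ωB97M-V/def2-TZVP//B3LYP-D3(BJ)/def2-SVP in the gas phase, in enthalpy, above the reactant at its lowest located minimum. On the geometry method, the barrier, counted from the reactant at its lowest located minimum, falls by 1.3 kcal/mol when enthalpy takes the place of electronic energy at B3LYP-D3(BJ)/def2-SVP in the gas phase. Harmonic free energy comes next, with a barrier of 30.2 kcal/mol at ωB97M-V/def2-TZVP//B3LYP-D3(BJ)/def2-SVP in the gas phase, in free energy (harmonic, 1 atm), above the reactant at its lowest located minimum. The low modes after Grimme give a barrier of 30.1 kcal/mol at ωB97M-V/def2-TZVP//B3LYP-D3(BJ)/def2-SVP in the gas phase, in free energy (low modes after Grimme, 1 atm), above the reactant at its lowest located minimum. Switching the standard state gives a barrier of 30.1 kcal/mol at ωB97M-V/def2-TZVP//B3LYP-D3(BJ)/def2-SVP in the gas phase, in free energy (low modes after Grimme, 1 M), above the reactant at its lowest located minimum. The harmonic counterpart is a barrier of 30.2 kcal/mol at ωB97M-V/def2-TZVP//B3LYP-D3(BJ)/def2-SVP in the gas phase, in free energy (harmonic, 1 M), above the reactant at its lowest located minimum.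

That leaves where the step leads. The path closes with a reaction energy of 28.2 kcal/mol at ωB97M-V/def2-TZVP//B3LYP-D3(BJ)/def2-SVP in the gas phase, in electronic energy, between the minima at the two ends of the path. Reactant and product give a reaction energy of 28.2 kcal/mol at ωB97M-V/def2-TZVP//B3LYP-D3(BJ)/def2-SVP in the gas phase, in electronic energy, between the reactant and the product, each at its lowest located minimum. The geometry method gives a reaction energy of 34.9 kcal/mol at B3LYP-D3(BJ)/def2-SVP in the gas phase, in electronic energy, between the minima at the two ends of the path. The blind forecast of 24.0 kcal/mol for the reaction energy in electronic energy between the reactant and the product, each at its lowest located minimum at ωB97M-V/def2-TZVP//B3LYP-D3(BJ)/def2-SVP in the gas phase proved 4.2 kcal/mol too low.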